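What could the forecaster see, and what was hidden from it? It saw the reactant `C#C[CH2:8]N[CH:2]=[O:3]`, the product `C#C[CH-:8]N[CH+:2][OH:3]`, and the list of bonds that change. It saw no energy, no distance and no frequency.

The drawn structures already say what must happen. H8 sits on C8, the carbon between the ethynyl group and the nitrogen. C8-H8 breaks and O3-H8 forms. C8, the nitrogen, C2, O3 and H8 make a ring of five atoms at the transition state. In the product as drawn, C8 carries a formal negative charge and C2 a formal positive one.

The forecaster reasoned that separated charges with no surrounding medium to support them should place the product high above the reactant. It thought that the ethynyl group would help the emerging negative centre, and that the nitrogen and the new hydroxyl oxygen would help the positive one. In the forecaster's view neither help could cancel the cost of the broken bond to carbon. The forecaster argued that the hydrogen on C8 should be a poor acid and that O3 should be a weak base. From such a product it expected a late transition state, with the bond to carbon stretched and the bond to oxygen close to its final length. The forecaster held that the five-membered ring would force a bent transfer and would add to the barrier. It therefore guessed a very high barrier.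

What has to be known first? Where the hydrogen stands at the saddle point. The calculation starts from C8-H8 at 1.10 Å at the reactant end of the path. At the saddle point it gives 1.03 Å for O3-H8 and 1.93 Å for C8-H8 at the transition state. For reference, the finished hydroxyl group shows O3-H8 at 0.98 Å at the product end of the path.

Distances alone do not tell how much bonding is left, and a convention is needed: by bond order is meant the Wiberg bond order in the IAO basis, by charge the IAO charge, at B3LYP-D3(BJ)/def2-SVP. The calculation then gives an O3-H8 bond order of 0.69 at the transition state and a C8-H8 bond order of 0.15. As a single figure, on average the two forming and breaking bonds stand at 85% of their change in bond order. The carbonyl bond is also to be asked about, and the calculation finds an O3-C2 bond order of 1.23.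

Does charge collect on the carbon? The calculation gives a charge of -0.15 e on C8 at the reactant end of the path and then a charge of -0.36 e on C8 at the transition state.

Which motion carries the system over the top? The saddle point has a single imaginary frequency of 216i cm-1, and C8-H8 makes up 95% of the stretching of the two forming and breaking bonds in the imaginary mode.

How high is the top? An energy needs its convention: what follows is electronic energy at M06-2X/def2-TZVP on geometries from B3LYP-D3(BJ)/def2-SVP in the gas phase wherever nothing else is named, with each barrier counted from the minimum at the reactant end of the path. The calculation gives a barrier of 47.9 kcal/mol in electronic energy above the minimum at the reactant end of the path at M06-2X/def2-TZVP//B3LYP-D3(BJ)/def2-SVP in the gas phase. Does the answer hang on the functional? On this one geometry the barrier in electronic energy above the minimum at the reactant end of the path in the gas phase comes to 45.7 kcal/mol at B3LYP-D3(BJ)/def2-SVP, 49.2 kcal/mol at ωB97M-V/def2-TZVP and 47.9 kcal/mol at M06-2X/def2-TZVP. The other end of the path is described by a reaction energy of 46.7 kcal/mol in electronic energy between the minima at the two ends of the path at M06-2X/def2-TZVP//B3LYP-D3(BJ)/def2-SVP in the gas phase.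

Now the guesses, one at a time. On the height: the blind forecast of 75.0 kcal/mol for the barrier in electronic energy above the minimum at the reactant end of the path at M06-2X/def2-TZVP//B3LYP-D3(BJ)/def2-SVP in the gas phase came out 27.1 kcal/mol too high. On the bond to oxygen: the blind forecast of 1.15 Å for O3-H8 at the transition state came out 0.12 Å too long, which counts as a hit. On the bond to carbon: the forecast of 1.50 Å for C8-H8 came out 0.43 Å too short. On the place of the saddle point along the path: the blind forecast that the transition state would be late holds: the transition state is late.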